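Which bonds have to be made and broken between the labelled atoms of `C[N:8]=[N+:5]=[N-:9].CN(C)C(=O)[C:7](C)=[CH2:2]>>CN(C)C(=O)[C@:7]1(C)[N:8](C)[N:5]=[N:9][CH2:2]1`? As drawn, from left to right, this step is a 1,3-dipolar cycloaddition of an azide to an alkene.

What are the two molecules? The one on the left is methyl azide, a chain of three nitrogens. N8 carries the methyl group and is drawn with a double bond to N5, which bears the formal positive charge. N5 is also drawn with a double bond to N9, which bears the formal negative charge. The one on the right is an alkene: C7 carries a methyl group and the carbonyl carbon of the dimethylamide group, and C2 is a methylene end.

Which bonds change? Two bonds form: N8-C7 joins the methyl-bearing nitrogen to the substituted alkene carbon, and N9-C2 joins the terminal nitrogen to the methylene end. N8-N5 drops to a single bond, and C7-C2 drops to a single bond. No bond breaks in the drawing.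

What does the product look like? C7, N8, N5, N9 and C2 make up a five-membered ring. Its one double bond lies between N5 and N9, and the formal charges are gone. C7 is a stereocentre, bearing the methyl group, the dimethylamide group, N8 and C2.

The zero of every barrier is the separated molecules; one level serves throughout, B3LYP-D3(BJ)/def2-SVP, and the energies are electronic; a solvent model enters by single points alone, on the geometries optimised in the gas phase.

This step's barrier stands at 17.8 kcal/mol in a conductor-like polarizable continuum model of acetonitrile and at 16.2 kcal/mol in the SMD (solvation model based on density) continuum model of acetonitrile: the change of model shifts the barrier by -1.6 kcal/mol.

In the class as counted, 647 steps, the same change of model shifts the barrier by -1.4 kcal/mol in the median, and by -1.7 kcal/mol to -1.0 kcal/mol in eight of ten; this step belongs to those counted and lies within that span.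

For a further step that belongs to this class, the barrier in the SMD model of acetonitrile is estimated as the one in the conductor-like model of acetonitrile less 1.4 kcal/mol, in most cases within 0.4 kcal/mol, the span's greatest distance from the median; the margin is on the shift alone, not on how true either model is.

Worked through for this step, 17.8 kcal/mol less 1.4 kcal/mol equals 16.4 kcal/mol; the calculation in the SMD model of acetonitrile gives 16.2 kcal/mol; the two lie 0.2 kcal/mol apart, inside the margin; the barrier in the conductor-like model of acetonitrile, left as it is, lies 1.6 kcal/mol from the value computed in the SMD model of acetonitrile.

How often such an estimate holds was counted on some computed cases of the class; for further cases it may hold less often.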